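In `C[C:6]1=[CH:10][CH2:5][CH:4]=[C:11](c2ccc([N+](=O)[O-])cc2)[CH2:1]1>>C[c:6]1[cH:10][cH:5][cH:4][c:11](-c2ccc([N+](=O)[O-])cc2)[cH:1]1.[H][H]`, the bond H5-H1 has to be made, and the bonds H5-C5 and C1-H1 have to be broken.

The step drawn here, read from left to right, is a loss of dihydrogen from a cyclohexa-1,4-diene to an arene.

What is the molecule that loses these hydrogens? The reactant `C[C:6]1=[CH:10][CH2:5][CH:4]=[C:11](c2ccc([N+](=O)[O-])cc2)[CH2:1]1` is a ring of six carbons. C5 and C1 are its methylene carbons: C10 and C6 link them on one side, and C4 and C11 link them on the other. H5 stands on C5 and H1 on C1, and each of these carbons carries one further hydrogen.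

What sits next to the reacting carbons? C1 is flanked by C6, which carries a methyl group, and by C11, which carries a nitrophenyl group with its nitro group para to C11. C5 is flanked by C10 and C4, and each of these carries one hydrogen.

What comes out? The products are `C[c:6]1[cH:10][cH:5][cH:4][c:11](-c2ccc([N+](=O)[O-])cc2)[cH:1]1` and `[H][H]`, and the second of these is made up of H5 and H1. C5 and C1 each end with one hydrogen.

What becomes of the ring bonds? C5-C10, C5-C4, C6-C1 and C1-C11 are drawn single in the reactant, while C10-C6 and C11-C4 are drawn double. In the product each of them is a bond of the arene ring.

A barrier is counted from the reactant at its lowest located minimum; every barrier here is an electronic energy at B3LYP-D3(BJ)/def2-SVP; every structure stays as optimised in the gas phase; a solvent model changes the energy alone.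

In the gas phase this step's barrier is 46.4 kcal/mol; in a conductor-like polarizable continuum model of acetonitrile it is 46.1 kcal/mol, and the shift is -0.3 kcal/mol.

Across the 117 steps counted in this class, the same change of medium shifts the barrier by -0.3 kcal/mol in the median, and by -0.5 kcal/mol to -0.1 kcal/mol in eight of ten; this step belongs to those counted and lies within that span.

With a further step of the class in view, the class's rule gives that step's barrier in the conductor-like model of acetonitrile as the one in the gas phase less 0.3 kcal/mol; the margin that goes with the estimate is 0.2 kcal/mol (so far does the span reach from its median); the margin is as wide as the shift scatters in the class and says nothing of a model's accuracy; with 0.2 kcal/mol of margin on 0.3 kcal/mol, eight cases of ten share the sign of the shift, while its size runs from -0.5 kcal/mol to -0.1 kcal/mol.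

Put to this step, the rule gives 46.4 kcal/mol less 0.3 kcal/mol, or 46.1 kcal/mol: to the tenth the barrier computed in the conductor-like model of acetonitrile; the barrier in the gas phase, left as it is, lies 0.3 kcal/mol from the value computed in the conductor-like model of acetonitrile.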